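Which groups sit on the reacting atoms of `[CH:2]#[N+:3][CH2-:5].CC(=O)[C:9](C)=[CH2:8]>>CC(=O)[C@:9]1(C)[CH2:5][N:3]=[CH:2][CH2:8]1`? C9 carries a methyl group and an acetyl group, and C8, at the other end of its double bond, is a methylene end with two hydrogens. As drawn, from left to right, this step is a 1,3-dipolar cycloaddition of a nitrile ylide to an alkene. What are you looking at on the left? The nitrile ylide `[CH:2]#[N+:3][CH2-:5]` has one hydrogen on C2, the formal positive charge on N3 and the formal negative charge on the methylene carbon C5. The alkene `[CH2:8]=[C:9](C)C(C)=O` brings the C8-C9 double bond. On the right stands a single molecule, `CC(=O)[C@@:9]1(C)[CH2:8][CH:2]=[N:3][CH2:5]1`, a five-membered ring of four carbons and one nitrogen. Which bonds are new? Two bonds form, C2-C8 and C5-C9. And what is gone? The C8-C9 double bond drops to a single bond, the carbon-nitrogen triple bond of the ylide appears as a double bond in the product, and neither formal charge remains. C9 is drawn as a stereocentre in the product. The two reaction energies told here are taken between the separate, relaxed molecules of the two sides, as the product side's energy less the reactant side's; in this class two molecules become one; a single level serves throughout, B3LYP-D3(BJ)/def2-SVP in the gas phase, for geometries and harmonic frequencies too. This step's reaction energy is -66.9 kcal/mol in electronic energy and -60.8 kcal/mol with zero-point energy: a correction of +6.1 kcal/mol. Every vibration keeps some energy even at absolute zero, its zero-point energy; two molecules end as one, so free motion has turned into further vibrations, and the product side holds more zero-point energy. Taking every class together, over 22,029 computed steps in which two molecules become one, none larger than 28 non-hydrogen atoms, +4.5 kcal/mol is the median correction, and from +3.4 kcal/mol to +5.6 kcal/mol lie four in five; a step of an unknown class can go by this: add 4.5 kcal/mol to its electronic reaction energy, give or take 1.1 kcal/mol. That count is mostly of cycloadditions, though, and a whole class of any kind can lie outside its margin. In this one class 262 steps are counted: median correction +6.1 kcal/mol, four fifths of them between +5.6 kcal/mol and +6.6 kcal/mol; the step told here stands inside that range. To estimate the reaction energy with zero-point energy of a further step of this class, add 6.1 kcal/mol to its electronic reaction energy and allow 0.5 kcal/mol, that range's farthest reach from its median; what the margin covers is the correction's spread, not the error of a reaction energy. For this step the coarser estimate is -62.4 kcal/mol, the computed value -60.8 kcal/mol: 1.6 kcal/mol away, outside the coarser rule's margin of 1.1 kcal/mol. The class's rule on this step: -66.9 kcal/mol plus 6.1 kcal/mol gives -60.8 kcal/mol, which is the computed value to the tenth; the nearer estimate is the class's.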